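Two bonds have to be made in `CC[C:5]#[N+:3][CH2-:1].CO[C:2]#[CH:7]>>CC[C:5]1=[N:3][CH2:1][CH:7]=[C:2]1OC`: C5-C2 and C1-C7. No bond has to be broken outright, but the triple bond C2-C7 of `[CH:7]#[C:2]OC` becomes a double bond in the product, as does the triple bond N3-C5 of its partner. In `[CH2-:1][N+:3]#[C:5]CC`, C1 is a methylene end bonded to N3, N3 is bonded to C5, and C5 carries an ethyl group. C1 bears the negative formal charge and N3 the positive one. In the other molecule, C2 carries a methoxy group and C7 a hydrogen. The new bonds join the two ends of one molecule to the two ends of the other, so a ring closes: the product `CC[C:5]1=[N:3][CH2:1][CH:7]=[C:2]1OC` is a five-membered ring of C5, N3, C1, C7 and C2, with no formal charges left. As drawn, from left to right, this step is a 1,3-dipolar cycloaddition of a nitrile ylide to an alkyne.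

The saddle point of this step and the minima on both sides were optimised at B3LYP-D3(BJ)/def2-SVP, the geometry's own level. Each of the other levels in this discussion is a single point on those structures. How high is the barrier at the geometry's own level? By how much does the number differ at each of the other levels? Which way does each shift go? What follows is electronic energy at B3LYP-D3(BJ)/def2-SVP in the gas phase, with each barrier counted from the separated molecules, wherever nothing else is named.

One level keeps the functional of the geometry and changes its basis set. Going from B3LYP-D3(BJ)/def2-SVP to B3LYP-D3(BJ)/def2-TZVP//B3LYP-D3(BJ)/def2-SVP, in electronic energy in the gas phase, raises the barrier, counted from the separated molecules, by 1.6 kcal/mol. Two levels use another functional, each with a basis set of its own. Going from B3LYP-D3(BJ)/def2-SVP to M06-2X/6-311+G(d,p)//B3LYP-D3(BJ)/def2-SVP, in electronic energy in the gas phase, raises the barrier, counted from the separated molecules, by 1.6 kcal/mol. For the second of that pair, going from B3LYP-D3(BJ)/def2-SVP to M06-2X/6-31G(d)//B3LYP-D3(BJ)/def2-SVP, in electronic energy in the gas phase, moves the barrier, counted from the separated molecules, by 0.5 kcal/mol: the two values count as about the same. The last level has a third functional. Going from B3LYP-D3(BJ)/def2-SVP to ωB97X-D/def2-TZVP//B3LYP-D3(BJ)/def2-SVP, in electronic energy in the gas phase, raises the barrier, counted from the separated molecules, by 3.8 kcal/mol.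

Those are the shifts; the barriers themselves come in the same order of levels. The calculation's reference value is a 4.1 kcal/mol barrier in electronic energy above the separated molecules at B3LYP-D3(BJ)/def2-SVP in the gas phase. The first shift corresponds to a 5.7 kcal/mol barrier in electronic energy above the separated molecules at B3LYP-D3(BJ)/def2-TZVP//B3LYP-D3(BJ)/def2-SVP in the gas phase. The second belongs to a 5.7 kcal/mol barrier in electronic energy above the separated molecules at M06-2X/6-311+G(d,p)//B3LYP-D3(BJ)/def2-SVP in the gas phase. The third belongs to a 4.6 kcal/mol barrier in electronic energy above the separated molecules at M06-2X/6-31G(d)//B3LYP-D3(BJ)/def2-SVP in the gas phase. The fourth belongs to a 7.9 kcal/mol barrier in electronic energy above the separated molecules at ωB97X-D/def2-TZVP//B3LYP-D3(BJ)/def2-SVP in the gas phase.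

What does each level give for the whole step, from the two reactants to the ring? The reference value here is a -103.6 kcal/mol reaction energy in electronic energy between the separate, relaxed molecules of the two sides at B3LYP-D3(BJ)/def2-SVP in the gas phase. The level of the first shift gives a -97.8 kcal/mol reaction energy in electronic energy between the separate, relaxed molecules of the two sides at B3LYP-D3(BJ)/def2-TZVP//B3LYP-D3(BJ)/def2-SVP in the gas phase. Next comes a -104.0 kcal/mol reaction energy in electronic energy between the separate, relaxed molecules of the two sides at M06-2X/6-311+G(d,p)//B3LYP-D3(BJ)/def2-SVP in the gas phase. Then comes a -110.8 kcal/mol reaction energy in electronic energy between the separate, relaxed molecules of the two sides at M06-2X/6-31G(d)//B3LYP-D3(BJ)/def2-SVP in the gas phase. The last entry is a -106.1 kcal/mol reaction energy in electronic energy between the separate, relaxed molecules of the two sides at ωB97X-D/def2-TZVP//B3LYP-D3(BJ)/def2-SVP in the gas phase.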